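One bond has to be made and one has to be broken in `Cn1cc[n:6]c1.C1CC[CH:9]([Cl:1])C1>>Cn1cc[n+:6]([CH:9]2CCCC2)c1.[Cl-:1]`: N6-C9 forms and C9-Cl1 breaks. As drawn, from left to right, this step is a Menshutkin-type alkylation of an azine or azole at nitrogen by an alkyl halide. Take the left side of the drawing. The azole `Cn1cc[n:6]c1` is a five-membered ring of three carbons and two nitrogens, with a methyl group on one of the nitrogens. N6 is the other ring nitrogen, the one that carries no group. The halide `[Cl:1][CH:9]1CCCC1` is a five-membered ring of carbons with one chlorine on it. C9 is the ring carbon that holds Cl1, and it also holds one hydrogen. Now the right side. In `Cn1cc[n+:6]([CH:9]2CCCC2)c1` N6 carries the formal positive charge, and the ring carbon C9 is bonded to it, still with its hydrogen and its two ring neighbours. Cl1 stands alone as the chloride anion `[Cl-]`. Two neutral molecules go in, and a cation and an anion come out. The methyl group and the remaining ring atoms keep their bonds as drawn.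

Anyone who wants this salt needs to know how high the climb is, where the transition state lies and what the two bonds do on the way. In everything below, the level is B3LYP-D3(BJ)/ma-def2-SVP (with p functions on hydrogen) in a conductor-like polarizable continuum model of acetonitrile, the energies are given in electronic energy and a barrier is counted from the complex of the two partners, unless something else is named; the geometries were optimised in that medium too. The charges are IAO charges and the bond orders are of Wiberg's kind, in the IAO basis. Along the path the bonds change in one stage.

Where on the path does the transition state lie? The transition state is reached at 39% of the stretch of the path in which the bonds change. How far have the bond changes come there? Judged by how far the bond changes have come at the transition state, 40% on average (under 40% early, over 60% late), the transition state is central; the per cent of the stretch says where it lies on the way, which is another measure. Which of the two bonds has come further at that point? C9-Cl1 is further along than N6-C9 at the transition state. How high is the climb to it? In the calculation it is a barrier that comes to 17.5 kcal/mol above the complex of the two partners, in electronic energy at B3LYP-D3(BJ)/ma-def2-SVP (with p functions on hydrogen) in a conductor-like polarizable continuum model of acetonitrile. Beside it stands a barrier that comes to 24.1 kcal/mol above the complex of the two partners, in electronic energy at ωB97M-V/def2-TZVP//B3LYP-D3(BJ)/ma-def2-SVP (with p functions on hydrogen) in a conductor-like polarizable continuum model of acetonitrile.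

Over the whole path, do the two bonds change together or one after the other? Along the path C9-Cl1 changes before N6-C9. At what point does each bond reach the middle of its change? C9-Cl1 reaches half of its change at 33% of the stretch of the path in which the bonds change, and N6-C9 reaches half of its change at 62% of that stretch.

C9 is the atom to look at now, with its bonds to N6 and Cl1. 50% of the way along the stretch of the path in which the bonds change, the electronic energy at B3LYP-D3(BJ)/ma-def2-SVP (with p functions on hydrogen) in a conductor-like polarizable continuum model of acetonitrile lies 16.2 kcal/mol above the complex of the two partners; N6-C9 measures 2.27 Å (bond order 0.32), C9-Cl1 measures 2.66 Å (0.22). Then look again at N6-C9 and C9-Cl1. 97% of the way along that stretch, the energy lies at -10.0 kcal/mol; N6-C9 measures 1.68 Å (bond order 0.83), C9-Cl1 measures 3.19 Å (0.01).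

The path goes on beyond the point at 97% of that stretch: the energy there is still 15.5 kcal/mol above the minimum at the product end of the path. The calculation gives a reaction energy that comes to -25.5 kcal/mol between the minima at the two ends of the path, in electronic energy at B3LYP-D3(BJ)/ma-def2-SVP (with p functions on hydrogen) in a conductor-like polarizable continuum model of acetonitrile. With the geometries unchanged, a better level, ωB97M-V/def2-TZVP, gives this step a reaction energy of -18.0 kcal/mol.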